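`COc1cc[c:1](-[c:4]2[n:8][o:5][c:7](=O)[o:9]2)cc1>>COc1cc[c:1]([N:8]=[C:4]=[O:9])cc1.O=[C:7]=[O:5]`

`O=[c:7]1[o:5][n:8][c:4](-[c:1]2cc(F)cc(F)c2)[o:9]1>>O=[C:7]=[O:5].Fc1cc(F)c[c:1]([N:8]=[C:4]=[O:9])c1`

The pair shown is made of two reactions of a single class: from left to right as drawn, a loss of carbon dioxide from a dioxazolone to an isocyanate (the Lossen type) each time.

The single change between the two structures is the aryl group on C4: the 4-methoxyphenyl member bears a methoxy group para to C1, the 3,5-difluorophenyl member two fluorine atoms meta to C1. In both members the left-hand side is one molecule, a five-membered dioxazolone ring with an aryl group on one ring carbon. The ring runs through C4, N8, O5, C7 and O9 and closes back on C4, with C1 of the aryl group attached to C4 and a carbonyl oxygen attached to C7. The right-hand side holds two molecules: the aryl isocyanate, in which C1 carries the chain of N8, C4 and O9, and carbon dioxide, made up of C7, O5 and that carbonyl oxygen. C1-N8 forms. C1-C4 breaks, N8-O5 breaks and C7-O9 breaks. C4-O9 rises to a double bond, and O5-C7 rises to a double bond. The varied aryl ring contains C1, an atom whose bonds change, and it stands on C4 on the left-hand side and on N8 on the right-hand side. The methoxy group and the fluorine atoms sit further off, on ring carbons that are not neighbours of C1.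

The reaction energies compared are electronic ones, for the gas phase; a difference of 1.0 kcal/mol or less is too close to call; above that, the lower reaction energy is the more negative or less positive one; a reaction energy is, for both members, the difference between the separate, relaxed molecules of the two sides, left-hand side subtracted from right-hand side; the structures of reactants and products were optimised once, at B3LYP-D3(BJ)/def2-SVP, and both levels use them. The 4-methoxyphenyl member has a reaction energy of -38.9 kcal/mol at B3LYP-D3(BJ)/def2-SVP, the 3,5-difluorophenyl member one of -42.1 kcal/mol: the 3,5-difluorophenyl member is lower in reaction energy by 3.2 kcal/mol. The 4-methoxyphenyl member's reaction energy at ωB97M-V/def2-TZVP amounts to -35.9 kcal/mol, the 3,5-difluorophenyl member's to -39.2 kcal/mol; the two differ by 3.3 kcal/mol, with the 3,5-difluorophenyl member the lower. Subtracting the 4-methoxyphenyl member's reaction energy from the 3,5-difluorophenyl member's gives the energy of a formal exchange: the 3,5-difluorophenyl member's reaction forwards, the 4-methoxyphenyl member's backwards. As the level changes, the 4-methoxyphenyl member's reaction energy shifts by +3.0 kcal/mol, the 3,5-difluorophenyl member's by +2.9 kcal/mol; that takes the difference from -3.2 kcal/mol to -3.3 kcal/mol: a change of 0.1 kcal/mol. From 190 reactions of this class 269 pairs were formed and counted: a reaction energy shifts by 3.2 kcal/mol in the median, a difference by 0.2 kcal/mol (sizes only); eight in ten differences change by 0.4 kcal/mol at most; of 104 pairs with a lower member at B3LYP-D3(BJ)/def2-SVP, that member is still the lower at ωB97M-V/def2-TZVP in 98, the other one in none, and the call is too close in 6; this pair is part of that count. If a further pair from the class is to be judged, estimate the difference at ωB97M-V/def2-TZVP by the one at B3LYP-D3(BJ)/def2-SVP; eight times out of ten the two lie within 0.4 kcal/mol; the ranking is kept in 98 of 104 ranked pairs; the 0.2 kcal/mol of a difference compares with 3.2 kcal/mol for a reaction energy on its own: at least double; whether either level is right in itself, these counts do not say. This pair's own difference changes by 0.1 kcal/mol between the two settings, within the rule's 0.4 kcal/mol; the ranking is the same both times: the 3,5-difluorophenyl member lies lower at B3LYP-D3(BJ)/def2-SVP and at ωB97M-V/def2-TZVP.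

How often such an estimate holds was counted on some computed cases of the class; for further cases it may hold less often.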